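`O1C[CH2:1][N:3]([C:4](=[O:2])C2(N/C(=N/[H])Nc3ccc(cc3)C)CCCCC2)[CH2:5]C1`
`c1c(cccc1F)-c1n[c:11](on1)[C@H:10]1CCC[CH2:8][N:12]1[C:9]([CH:6]1CCCC1)=[O:7]`

Carbonyl carbon C4 of `O1C[CH2:1][N:3]([C:4](=[O:2])C2(N/C(=N/[H])Nc3ccc(cc3)C)CCCCC2)[CH2:5]C1`, molecule A, is bonded to a ring carbon of a cyclohexane and to N3, and N3 belongs to a morpholine ring, where it is bonded to the methylene carbons C1 and C5. Carbonyl carbon C9 of `c1c(cccc1F)-c1n[c:11](on1)[C@H:10]1CCC[CH2:8][N:12]1[C:9]([CH:6]1CCCC1)=[O:7]`, molecule B, is bonded to C6, a ring carbon of a cyclopentane, and to N12, and N12 belongs to a piperidine ring, where it is bonded to the methylene carbon C8 and the stereogenic carbon C10. In each the step is a turn about the carbon-nitrogen bond of a tertiary amide. At both axes a carbonyl group meets a ring nitrogen whose substituents are all carbons. The contrast on the nitrogen is clear from the drawings: morpholine presents a methylene group on either side, whereas piperidine presents a methylene group at C8 and, at C10, a ring carbon carrying an oxadiazole through C11. On the carbonyl side, the cyclohexane carbon of molecule A is quaternary and bears a nitrogen, whereas C6 of molecule B bears a hydrogen. These molecules differ in more than the groups next to the axis. Further out, the cyclohexane carbon of molecule A holds a guanidine group ending in a methyl-substituted phenyl ring, and the oxadiazole of molecule B carries a fluorophenyl ring. The neural network potential OrbMol v2 produced both geometries and energies. In the first minimum C5 of molecule A stands on the side of O2, and in the second minimum C1 does. The drawing makes C5 and C1 of molecule A equivalent: the two ends differ only in how the rest is folded. Values are gas-phase electronic energy, measured from the starting minimum. Between these ends the rotation of the morpholine amide meets an 11.6 kcal/mol barrier for molecule A. Each barrier comes from one starting conformer only. At the saddle point C4-N3 of molecule A comes to 1.45 Å; it is 1.37 Å in the first minimum and 1.37 Å in the second minimum. The potential stands in for ωB97M-V in def2-TZVPD. The step of molecule A ends 1.0 kcal/mol above its start. Each molecule has a single located transition state here, and more may exist. The piperidine amide turns about the same kind of axis. The side of O7 of molecule B is held by C10 in the first minimum and by C8 in the second minimum. At the saddle point both groups on N12 of molecule B lean toward O7, one on each face of the carbonyl plane. The torsion O7-C9-N12-C8 of molecule B moves from about 165° through 67° at the saddle point to about -5°, and the torsion O7-C9-N12-C10 of molecule B goes from about 10° in the first minimum to -61° at the saddle point and to about -165° in the second minimum. Nitrogen N12 is bonded to C8, C9 and C10, and those bonds define the angles counted next. The total of the bond angles around N12 of molecule B goes from 356° in the first minimum to about 335° at the saddle and to 357° in the second minimum. C9-N12 of molecule B reads 1.45 Å at the saddle point, against 1.38 Å in the first minimum and 1.38 Å in the second minimum. C9-O7 of molecule B is 1.22 Å in the first minimum, 1.20 Å at the saddle point and 1.22 Å in the second minimum, and C9-C6 of molecule B is 1.52 Å in the first minimum, 1.50 Å at the transition state and 1.52 Å in the second minimum. C9-C6 of molecule B turns as well on the way, and a turn about C10-C11 of molecule B comes with the motion. Here C6 belongs to the cyclopentane ring and C11 to the oxadiazole. The energy profile of the piperidine amide contains a climb of 17.6 kcal/mol to the saddle point for molecule B and a barrier of 15.5 kcal/mol for the way back of molecule B. The second minimum of molecule B sits 2.1 kcal/mol above the first. Molecule B has the higher barrier, 6.0 kcal/mol above that of molecule A.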